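`O=[N+]([O-])/[CH:2]=[CH:3]/[CH:7]=[CH2:9].c1cncc(C[CH:8]=[O:4])c1`

The bonds I have to make are C9-C8 and C2-O4, and the step is drawn as `O=[N+]([O-])/[CH:2]=[CH:3]/[CH:7]=[CH2:9].c1cncc(C[CH:8]=[O:4])c1>>O=[N+]([O-])[C@@H:2]1[CH:3]=[CH:7][CH2:9][C@H:8](Cc2cccnc2)[O:4]1`. The step drawn here, read from left to right, is a hetero-Diels-Alder reaction of a diene with a heterodienophile. I read the left side atom by atom. In `[CH2:9]=[CH:7]/[CH:3]=[CH:2]/[N+](=O)[O-]`, C2 carries the nitro group and is double-bonded to C3. C3 is joined to C7, and C7 is double-bonded to the methylene end C9. In `[O:4]=[CH:8]Cc1cccnc1`, C8 is double-bonded to O4 and carries a methylene group that leads to the pyridine ring. The drawing parts no pair of atoms. C9-C8 forms. C2-O4 forms. C3-C2 drops to a single bond. C9-C7 drops to a single bond. C8-O4 drops to a single bond. C7-C3 rises to a double bond. So the product has a ring of six atoms: C2, C3, C7, C9, C8 and O4. The nitro group stays on C2, and the side chain with the pyridine ring stays on C8.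

Now the saddle point. Its reacting atoms form a ring of six atoms, and its shape is endo. The saddle point and the minima on both sides were optimised at B3LYP-D3(BJ)/def2-SVP in the gas phase. I keep those geometries and ask two things. How high is the barrier at each level? How far does each other level shift it? What follows is electronic energy at B3LYP-D3(BJ)/def2-SVP in the gas phase, with each barrier counted from the separated molecules, wherever nothing else is named. I start at the geometry's own level, where the calculation gives a barrier of 21.2 kcal/mol above the separated molecules, in electronic energy at B3LYP-D3(BJ)/def2-SVP in the gas phase. The step as a whole comes with a -29.5 kcal/mol reaction energy between the separate, relaxed molecules of the two sides, in electronic energy at B3LYP-D3(BJ)/def2-SVP in the gas phase.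

Next I take a single point on those geometries. Here I write down a barrier of 30.9 kcal/mol above the separated molecules, in electronic energy at B3LYP/def2-SVP//B3LYP-D3(BJ)/def2-SVP in the gas phase. In electronic energy in the gas phase, the change from B3LYP-D3(BJ)/def2-SVP to B3LYP/def2-SVP//B3LYP-D3(BJ)/def2-SVP raises the barrier, counted from the separated molecules, by 9.7 kcal/mol. And the reaction energy? I note a -20.7 kcal/mol reaction energy between the separate, relaxed molecules of the two sides, in electronic energy at B3LYP/def2-SVP//B3LYP-D3(BJ)/def2-SVP in the gas phase.

Another level remains, again a single point on those geometries. It brings a barrier of 30.6 kcal/mol above the separated molecules, in electronic energy at B3LYP/6-31G(d)//B3LYP-D3(BJ)/def2-SVP in the gas phase. In electronic energy in the gas phase, the change from B3LYP-D3(BJ)/def2-SVP to B3LYP/6-31G(d)//B3LYP-D3(BJ)/def2-SVP raises the barrier, counted from the separated molecules, by 9.4 kcal/mol. For the reaction energy I have a -19.8 kcal/mol reaction energy between the separate, relaxed molecules of the two sides, in electronic energy at B3LYP/6-31G(d)//B3LYP-D3(BJ)/def2-SVP in the gas phase.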